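In `C[CH:9]([CH3:1])[N+:2](C)(C)[CH-:4]C#N>>C[CH:9]=[CH2:1].C[N:2](C)[CH2:4]C#N`, the bonds to be made and broken are H1-C4, which forms, and H1-C1 and C9-N2, which break. As drawn, from left to right, this step is an alpha',beta elimination of a free ammonium ylide over five centres, the ylide carbon taking the beta hydrogen, giving an alkene and a tertiary amine. The reactant `C[CH:9]([CH3:1])[N+:2](C)(C)[CH-:4]C#N` is one molecule with two formal charges on neighbouring atoms: N2 is positive and C4, bonded to it, is negative. N2 carries two methyl groups, C4 and C9. C4 bears one hydrogen and the cyano group. C9 bears one hydrogen, a methyl group and C1, a second methyl carbon whose three hydrogens include H1. The chain H1, C1, C9, N2, C4 links the five reacting atoms. C1-C9 rises to a double bond in the alkene `[CH2:1]=[CH:9]C`. In the amine `C[N:2](C)[CH2:4]C#N`, N2 is neutral and C4 bears the former H1 as its second hydrogen. Harmonic frequencies, geometries and energies all come from B3LYP-D3(BJ)/def2-SVP, gas phase; both barriers are heights above the reactant at its lowest located minimum; throughout this class one molecule passes through the saddle point. Vibrations keep half a quantum each even at absolute zero: the zero-point energy; its change on the way to the saddle point goes into the barrier. With zero-point energy the barrier of this step reads 9.0 kcal/mol, in electronic energy 12.7 kcal/mol: they differ by the correction, -3.7 kcal/mol. The corrections of 35 counted steps of the class have a median of -3.2 kcal/mol; four fifths lie from -4.0 kcal/mol to -1.6 kcal/mol; the step told here lies inside that range. A margin of 1.6 kcal/mol around the electronic barrier less 3.2 kcal/mol took in at least four in five of these steps: keep it for a further step. Tried on this step: 12.7 kcal/mol with 3.2 kcal/mol taken off comes to 9.5 kcal/mol; the calculation gives 9.0 kcal/mol: 0.5 kcal/mol off, inside the margin. On the same geometries the more reliable ωB97M-V/def2-TZVP gives this step an electronic barrier of 24.5 kcal/mol.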